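`COc1ccc([C:2]2=[CH:8][CH:4]=[CH:5][C@@H:6]2[SiH3:3])cc1`

The silyl group sits on the saturated ring carbon C6, and the two ring neighbours of C6 are C2, which carries an aryl group with a methoxy substituent, and C5, one end of the C4-C5 double bond. The reaction as drawn is `COc1ccc([C:2]2=[CH:8][CH:4]=[CH:5][C@@H:6]2[SiH3:3])cc1>>COc1ccc([C:2]2=[CH:6][C@@H:5]([SiH3:3])[CH:4]=[CH:8]2)cc1`. As drawn, from left to right, this step is a [1,5]-sigmatropic shift of a silyl group around a cyclopentadiene ring. Si3-C6 breaks and Si3-C5 forms. C6-C2 rises to a double bond and C4-C8 rises to a double bond. C5-C4 drops to a single bond and C8-C2 drops to a single bond. The aryl group stays on C2 on both sides of the arrow.

The forecaster reasoned that a silicon atom with low-lying empty orbitals and a long, polarizable bond to carbon would bridge C5 and C6 in a three-centre arrangement. The forecaster reasoned that this bridging would make the shift easy, and it guessed a figure for the barrier. The forecaster thought the aryl group on C2 would stay conjugated with the ring diene on both sides of the shift. It expected reactant and product to be close in energy. Silicon should then be shared almost equally between C5 and C6 at the transition state. The forecaster concluded that the two bonds would change in concert with neither clearly leading. The transition state should lie centrally between reactant and product. The path should climb smoothly to a single maximum and fall again in one stage.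

Barriers are counted from the minimum at the reactant end of the path; unless something else is named they are given in electronic energy, in the gas phase, at B3LYP-D3(BJ)/def2-SVP. Bond orders are Wiberg bond orders in the IAO basis and charges are IAO charges. Where does the transition state lie on the way from C6 to C5? The transition state comes at 45% of the stretch of the path in which the bonds change. The atoms to look at there are Si3, C5 and C6: at 45% of the stretch of the path in which the bonds change the electronic energy at B3LYP-D3(BJ)/def2-SVP in the gas phase is 14.9 kcal/mol above the minimum at the reactant end of the path, with Si3-C5 at 2.13 Å (bond order 0.45), Si3-C6 at 2.15 Å (0.42). The blind forecast that the transition state would be central holds: the two forming and breaking bonds have made 52% of their change in bond order at the transition state, on average: by that measure (under 40% early, over 60% late) it is central; where it lies on the way, in per cent of the stretch, is another measure.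

Do Si3-C5 and Si3-C6 change together or one after the other? Si3-C5 is half changed at 43% of the stretch of the path in which the bonds change, and Si3-C6 is half changed at 44% of that stretch. The blind forecast that the two bonds would change together along the path is left without a verdict here. As for the shape of the energy profile, the forecast that the path would run in one stage holds: the path has a single stage.

This saddle point carries a barrier in electronic energy above the minimum at the reactant end of the path at ωB97M-V/def2-TZVP//B3LYP-D3(BJ)/def2-SVP in the gas phase that comes to 12.9 kcal/mol. The path's own figure is a barrier in electronic energy above the minimum at the reactant end of the path at B3LYP-D3(BJ)/def2-SVP in the gas phase that comes to 14.9 kcal/mol. The blind forecast of 14.0 kcal/mol for the barrier in electronic energy above the minimum at the reactant end of the path at B3LYP-D3(BJ)/def2-SVP in the gas phase lies 0.9 kcal/mol under the calculated value and counts as a hit.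

Si3-C5 and Si3-C6 are the bonds to read again on the far side: at 98% of the stretch of the path in which the bonds change the electronic energy at B3LYP-D3(BJ)/def2-SVP in the gas phase is 5.0 kcal/mol above the minimum at the reactant end of the path, with Si3-C5 at 1.94 Å (bond order 0.77), Si3-C6 at 2.57 Å (0.07). The point at 98% of that stretch is not the path's end: its energy stands 3.4 kcal/mol above the minimum at the product end of the path. The calculation gives a reaction energy of 1.6 kcal/mol in electronic energy between the minima at the two ends of the path at B3LYP-D3(BJ)/def2-SVP in the gas phase.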